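Let us put the step on the board: `FC(F)[C:3]#[N+:1][S-:9].C/[CH:8]=[N:2]/c1ccc(Cl)cc1>>C[C@H:8]1[S:9][N:1]=[C:3](C(F)F)[N:2]1c1ccc(Cl)cc1`. C3 carries a difluoromethyl group and is drawn with a triple bond to N1. N1 bears a formal plus charge and is joined to S9, which bears a formal minus charge. C8 carries a methyl group and a hydrogen and is drawn with a double bond to N2, and N2 carries a chlorophenyl ring. Partner A is `FC(F)[C:3]#[N+:1][S-:9]`, which bears N1, C3 and S9, and partner B is `C/[CH:8]=[N:2]/c1ccc(Cl)cc1`, which bears N2 and C8. The step drawn here, read from left to right, is a 1,3-dipolar cycloaddition of a nitrile sulfide to an imine.

On the right-hand side we see a five-membered ring. Two bonds form, C3-N2 and S9-C8. In the drawn product, C3-N1 is a double bond and N2-C8 a single bond. That leaves us with questions for the saddle point. How long are the new bonds there? How far has each come, and where does the structure stand between the two ends of the path? Which partner gives electrons, and what does it cost to bend each partner into shape?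

We begin with the geometry. The saddle point shows lengths of 1.99 Å for C3-N2 and 2.95 Å for S9-C8 at the transition state. At the product end we find C3-N2 at 1.39 Å at the product end of the path and S9-C8 at 1.86 Å.

Bond orders are Wiberg bond orders in the IAO basis and charges are IAO charges, at B3LYP-D3(BJ)/def2-SVP. Back at the saddle point, the new bonds appear as C3-N2 with a bond order of 0.34 at the transition state and S9-C8 with a bond order of 0.18. The two bonds drawn as multiple bonds on the left stand as C3-N1 with a bond order of 2.18 and N2-C8 with a bond order of 1.67. C3-N2 has covered 30% of the way to its product bond order, and S9-C8 has covered 18% of the way to its product bond order. On average the two forming bonds stand at 24% of their change in bond order, and this is an early transition state.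

Now the electrons. Among the frontier orbitals of the two partners, the gap from the HOMO of partner A to the LUMO of partner B at B3LYP-D3(BJ)/def2-SVP, 5.5 eV, is larger than the gap from the HOMO of partner B to the LUMO of partner A at B3LYP-D3(BJ)/def2-SVP, 4.7 eV. On the attacking nitrogen, we have -0.29 e on N2 at the reactant end of the path and then -0.23 e on N2 at the transition state.

We turn to energies. Barriers are counted from the complex of the two partners; unless something else is named they are given in free energy (low modes after Grimme, 1 atm), in the gas phase, at PBE0-D3(BJ)/def2-TZVP//B3LYP-D3(BJ)/def2-SVP. What does the bending cost? In the calculation, the electronic distortion energy of partner B at B3LYP-D3(BJ)/def2-SVP in the gas phase, 1.8 kcal/mol, is smaller than that of partner A, 14.8 kcal/mol. Next comes an electronic interaction energy of -21.4 kcal/mol between the two distorted partners at the transition state at B3LYP-D3(BJ)/def2-SVP in the gas phase.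

How high is the climb? The calculation gives a barrier in free energy (low modes after Grimme, 1 atm) above the complex of the two partners at PBE0-D3(BJ)/def2-TZVP//B3LYP-D3(BJ)/def2-SVP in the gas phase that comes to 9.1 kcal/mol. And where does the step end? The computed path closes with a reaction energy of -35.4 kcal/mol in free energy (low modes after Grimme, 1 atm) between the minima at the two ends of the path at PBE0-D3(BJ)/def2-TZVP//B3LYP-D3(BJ)/def2-SVP in the gas phase.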